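`CC[C@H:6]([CH2:2]C(F)(F)F)[O:3][C:7](SC)=[S:4]>>CC/[CH:6]=[CH:2]\C(F)(F)F.CS[C:7](=[O:3])[SH:4]`

`CCOC(=O)[CH2:2][C@@H:6](CC)[O:3][C:7](SC)=[S:4]>>CCOC(=O)/[CH:2]=[CH:6]\CC.CS[C:7](=[O:3])[SH:4]`

As drawn, from left to right, either reaction is a Chugaev elimination.

The single change between the two structures is the group on C2: a trifluoromethyl group in the trifluoromethyl member, an ethoxycarbonyl group in the ethoxycarbonyl member. Each reactant is a methyl xanthate. O3 links C7 to the secondary carbon C6, which also carries an ethyl group, and C7 bears a methylthio group and a double bond to S4. C2 is a methylene carbon bonded to C6, and H2 is one of its two hydrogens. The bond changes are the same in both members: H2-S4 forms, H2-C2 breaks and C6-O3 breaks. C2-C6 rises to a double bond, O3-C7 rises to a double bond, and C7-S4 drops to a single bond. The reacting atoms C2, C6, O3, C7, S4 and H2 form a ring of six atoms at the transition state. The changed group therefore sits directly on a reacting atom: C2, the carbon that gives up H2. One product is an alkene that carries the ethyl group on C6 and the changed group on C2. The other product is common to both members: C7 holds O3 as a carbonyl oxygen, the methylthio group and S4, which now bears the former H2.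

A gap is called only where it is larger than 1.0 kcal/mol; the numbers compared are barriers at B3LYP-D3(BJ)/def2-SVP in the gas phase; both kinds of energy rest on the geometries computed at B3LYP-D3(BJ)/def2-SVP, and the harmonic frequencies are computed there too; for either member a barrier is the height above the reactant at its lowest located minimum; the zero-point-corrected energy is the electronic energy plus the zero-point energy of the harmonic vibrations.

In electronic energy, the trifluoromethyl member has a barrier of 38.8 kcal/mol and the ethoxycarbonyl member one of 36.6 kcal/mol: the ethoxycarbonyl member has the lower barrier, by 2.2 kcal/mol.

In the zero-point-corrected energy the calculation gives 33.7 kcal/mol for the trifluoromethyl member and 31.6 kcal/mol for the ethoxycarbonyl member; the gap is 2.1 kcal/mol, and the lower barrier is the ethoxycarbonyl member's.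

Between electronic energy and the zero-point-corrected energy the two barriers move by -5.1 kcal/mol (the trifluoromethyl member) and -5.0 kcal/mol (the ethoxycarbonyl member); the ethoxycarbonyl member's barrier less the trifluoromethyl member's makes a gap of -2.2 kcal/mol before the change and of -2.1 kcal/mol after, a move of 0.1 kcal/mol.

Taking the counted pairs of the class together, 119 pairs of 134 reactions, the same change of the kind of energy moves a barrier by 4.5 kcal/mol in the median and a pair's gap by 0.3 kcal/mol, sizes without sign; eight of ten gaps move by 0.7 kcal/mol or less; where the gap is called in electronic energy, in 86 pairs, the order holds in the zero-point-corrected energy in 79, turns in none and is too close to call in 7; the class's count takes in this pair too.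

Turning to a further pair of the class, carry the gap over from electronic energy to the zero-point-corrected energy unchanged and allow 0.7 kcal/mol, which covers eight cases of ten; against a gap's 0.3 kcal/mol, a barrier's own median move is 4.5 kcal/mol: twice as much or more; these numbers leave aside how near the harmonic treatment comes to the truth.

Here the gap moves by 0.1 kcal/mol, which is within the allowance of 0.7 kcal/mol; the ethoxycarbonyl member has the lower barrier in electronic energy and in the zero-point-corrected energy alike: the order holds.

How often such an estimate holds was counted on some computed cases of the class; for further cases it may hold less often.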